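The forecaster could see the two structures, the bonds that change, the level, the medium and what was asked; it could see no number of the calculation. What can be read from that much, and what has to wait for a computed value?

The step drawn here, read from left to right, is a 1,3-dipolar cycloaddition of an azomethine ylide to an alkene.

Partner A is `[CH2-:8]/[N+:4](C)=[CH:1]/[C:9](C)=O`, which bears C1, N4, C8 and C9, and partner B is `[CH2:6]=[CH:2]CC#N`, which bears C2 and C6. In partner A the nitrogen N4 carries a methyl group and a formal positive charge, and it is bonded to both reacting carbons. C8 is a bare methylene end with a formal negative charge. C1 carries the acetyl group, whose carbonyl carbon is C9. In partner B, C6 is the terminal methylene of the double bond and C2 carries the cyanomethyl group. Two bonds form, C1-C2 and C8-C6, and C2-C6 and C1-N4 each drop to a single bond. The product is a five-membered ring with one nitrogen.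

The forecaster reasoned that C8 would be the richer end of the ylide. It expected the acetyl group to spread the charge on C1 and temper that end. It thought that C6 would be slightly the more electrophilic carbon of the alkene. The forecaster concluded that C8-C6 should be clearly shorter than C1-C2 at the saddle point. The forecaster judged the saddle point to be central because the bond between the substituted carbons would lag and the carbonyl would stabilise the ylide. The forecaster reasoned that an unactivated terminal alkene would be a weak partner for a tempered ylide. The forecaster expected the cost of bringing two molecules together to add to the free-energy barrier.

Does anything stand between the separated partners and the ring? The path runs in one stage.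

Then how far apart are the reacting carbons at the saddle point? At the acetyl end, the optimised structure has C1-C2 at 2.56 Å at the transition state. The forecast of 2.45 Å for C1-C2 is 0.11 Å shorter than the calculated value and counts as a hit. And at the methylene end? There the same structure has C8-C6 at 2.16 Å. The forecast of 2.15 Å for C8-C6 is 0.01 Å shorter than the calculated value and counts as a hit. Side by side, C8-C6 at the transition state, 2.16 Å, is shorter than C1-C2, 2.56 Å. What scale do those distances have? In the closed ring the calculation has C1-C2 at 1.57 Å at the product end of the path and C8-C6 at 1.54 Å.

Does a distance alone tell how much bond exists? A second measure is needed. Bond orders are Wiberg bond orders in the IAO basis and charges are IAO charges, at B3LYP-D3(BJ)/def2-SVP. How much bond stands between the reacting carbons? The saddle point carries C1-C2 with a bond order of 0.23 at the transition state and C8-C6 with a bond order of 0.41. And what of the bonds in the partners that lose order? The same geometry holds C2-C6 with a bond order of 1.55, C1-C9 with a bond order of 1.20 and C8-N4 with a bond order of 1.33. Measured against the whole change from start to ring, how far has each new bond travelled? C1-C2 has made 22% of its change in bond order, and C8-C6 has made 40% of its change in bond order. The two forming bonds have made 31% of their change in bond order on average, and the structure has a synchronicity of 0.72 at the transition state. The blind forecast that the transition state would be central does not hold: the saddle point is early.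

Which pairing of frontier orbitals lies closer? The gap from the HOMO of partner A to the LUMO of partner B at B3LYP-D3(BJ)/def2-SVP, 5.0 eV, is smaller than the gap from the HOMO of partner B to the LUMO of partner A at B3LYP-D3(BJ)/def2-SVP, 6.3 eV. Has charge moved across at the saddle point? Partner A has given up 0.08 e of charge at the transition state, and partner B has taken up 0.08 e of charge at the transition state.

Only now does the question of cost arise, and a convention has to be fixed before any energy is quoted: energies are given in free energy (low modes after Grimme, 1 M) at ωB97M-V/def2-TZVP//B3LYP-D3(BJ)/def2-SVP in the gas phase, unless something else is named, and a barrier is counted from the separated molecules. What does it take to distort each partner into its saddle-point shape? The electronic distortion energy of partner A at B3LYP-D3(BJ)/def2-SVP in the gas phase, 12.5 kcal/mol, is larger than that of partner B, 7.8 kcal/mol. What do the two distorted partners get back from each other? Between them stands an electronic interaction energy of -22.7 kcal/mol between the two distorted partners at the transition state at B3LYP-D3(BJ)/def2-SVP in the gas phase. And where does the step end? The step closes with a reaction energy of -44.2 kcal/mol in free energy (low modes after Grimme, 1 M) between the separate, relaxed molecules of the two sides at ωB97M-V/def2-TZVP//B3LYP-D3(BJ)/def2-SVP in the gas phase. One question remains: how high is the pass? The path to the ring has a barrier of 16.5 kcal/mol in free energy (low modes after Grimme, 1 M) above the separated molecules at ωB97M-V/def2-TZVP//B3LYP-D3(BJ)/def2-SVP in the gas phase. The blind forecast of 21.0 kcal/mol for the barrier in free energy (low modes after Grimme, 1 M) above the separated molecules at ωB97M-V/def2-TZVP//B3LYP-D3(BJ)/def2-SVP in the gas phase lies 4.5 kcal/mol over the calculated value. The transition state computed for this step is the endo one; the exo one lies lower in energy.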